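Exam question: what happens, bond by bond, along the path of the step `O=C/[CH:1]=[CH:7]/[CH2:5][N:6]=[N+:8]=[N-:2]>>O=C[C@H:1]([N:2]=[N+:8]=[N-:6])[CH:7]=[CH2:5]`, from its reactant end to its product end?

The step drawn here, read from left to right, is a [3,3]-sigmatropic shift of an allylic azide (Winstein rearrangement).

At the reactant end stands `O=C/[CH:1]=[CH:7]/[CH2:5][N:6]=[N+:8]=[N-:2]`, an open chain with no ring. C1 carries the carbonyl group and is double-bonded to C7. C7 is single-bonded to C5, a methylene carbon. C5 is bonded to N6, one end of the azide chain, which has N8 at its centre and N2 at its other end. Counting from N2 through N8, N6, C5 and C7 to C1 gives a row of six atoms, and the two ends of that row, N2 and C1, are the atoms that must join.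

The product end holds `O=C[C@H:1]([N:2]=[N+:8]=[N-:6])[CH:7]=[CH2:5]`. There C1 carries the carbonyl group, C7 and the azide chain, now attached through N2. C7 is double-bonded to C5, which has become a terminal methylene group. Reading the two drawings against each other, N2-C1 forms and N6-C5 breaks. C5-C7 rises to a double bond and C7-C1 drops to a single bond. The azide chain is drawn with two double bonds on both sides, and C1 is a stereocentre in the drawn product.

Now the path itself. Unless something else is named, an energy here is an electronic energy at B3LYP-D3(BJ)/def2-SVP in the gas phase, and a barrier is counted from the minimum at the reactant end of the path. By bond order is meant the Wiberg bond order in the IAO basis, by charge the IAO charge.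

For N2-C1 and N6-C5, at 1% of the stretch of the path in which the bonds change the electronic energy at B3LYP-D3(BJ)/def2-SVP in the gas phase is 9.3 kcal/mol above the minimum at the reactant end of the path, with N2-C1 at 2.66 Å (bond order 0.03), N6-C5 at 1.53 Å (0.88).

How high is the barrier of this step? The step has a 26.5 kcal/mol barrier in electronic energy above the minimum at the reactant end of the path at B3LYP-D3(BJ)/def2-SVP in the gas phase. Beside it stands a 28.9 kcal/mol barrier in electronic energy above the minimum at the reactant end of the path at ωB97M-V/def2-TZVP//B3LYP-D3(BJ)/def2-SVP in the gas phase.

Where does the transition state lie? The transition state lies at 53% of the stretch of the path in which the bonds change. Judged by how far the bond changes have come at the transition state, 53% on average (under 40% early, over 60% late), the transition state is central; the per cent of the stretch says where it lies on the way, which is another measure. This transition state has the s-cis shape: the oxygen of the carbonyl group on C1 stands on the same side of its bond to C1 as the double bond C7-C1. The path has a single stage.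

Which of the two drawn changes, at N2-C1 or at N6-C5, has come further at the transition state? At the transition state, N6-C5 is further along than N2-C1.

Do the bonds change together or one after the other? Along the path N2-C1 lags behind N6-C5.

Where on the stretch does each of the two bonds reach half of its change? N6-C5 reaches half of its change at 39% of the stretch of the path in which the bonds change, and N2-C1 reaches half of its change at 62% of that stretch.

For N2-C1 and N6-C5 again, at 96% of the stretch of the path in which the bonds change the electronic energy at B3LYP-D3(BJ)/def2-SVP in the gas phase is 13.1 kcal/mol above the minimum at the reactant end of the path, with N2-C1 at 1.55 Å (bond order 0.86), N6-C5 at 2.69 Å (0.04).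

At 96% of that stretch the path is not yet at its end: the energy there lies 8.2 kcal/mol above the minimum at the product end of the path. The step has a reaction energy in electronic energy between the minima at the two ends of the path at B3LYP-D3(BJ)/def2-SVP in the gas phase that comes to 4.9 kcal/mol.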